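Start with what sits on the reacting atoms in `CCC/[N:6]=[CH:2]/[C:7](C(=O)OC)=[N+:8]=[N-:5]>>CCC[n:6]1[cH:2][c:7](C(=O)OC)[n:8][n:5]1`. The imine nitrogen N6 carries a propyl group, and the carbon it is double-bonded to, C2, carries one hydrogen. C2 is joined to C7, and C7 carries the methyl ester and the diazo unit, which runs on through N8 to N5 at the end of the chain. As drawn, from left to right, this step is a ring closure of an alpha-diazoimine to a 1,2,3-triazole. As drawn, N8 bears a formal positive charge and N5 a formal negative charge, and the molecule as a whole is neutral. The chain N6, C2, C7, N8, N5 has five atoms, and its two ends are the imine nitrogen and the terminal diazo nitrogen. One new bond joins those ends: N6-N5 forms and closes the ring. N6-C2 and C7-N8 drop to single bonds, and C2-C7 rises to a double bond. The product `CCC[n:6]1[cH:2][c:7](C(=O)OC)[n:8][n:5]1` is a five-membered ring of three nitrogens and two carbons with no formal charges, and N6 now bears the propyl group, C2 and N5.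

Both barriers are electronic energies in the gas phase, counted from the reactant at its lowest located minimum, on geometries from B3LYP-D3(BJ)/def2-SVP. From B3LYP/def2-SVP to B3LYP-D3(BJ)/def2-SVP this step's barrier goes from 7.7 kcal/mol to 7.1 kcal/mol: by -0.6 kcal/mol. For that change the class's median is -0.6 kcal/mol over 80 steps computed alike; eight of ten lie between -1.1 kcal/mol and +0.1 kcal/mol; this step lies inside that span. A median move of -0.6 kcal/mol is less than the scatter around it: the allowance counts for more than the median; take the barrier at B3LYP/def2-SVP of a next step computed alike and add the median of its class; the barrier at B3LYP-D3(BJ)/def2-SVP should lie within 0.7 kcal/mol of that: in the class itself that held for eight of ten or more of the steps. Left as it stands, this step's 7.7 kcal/mol at B3LYP/def2-SVP lies 0.6 kcal/mol from its barrier at B3LYP-D3(BJ)/def2-SVP; once the median is added the distance is 0.0 kcal/mol (the sum: 7.1 kcal/mol): within the allowance. This step is itself among the 80 steps counted.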